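What sits on the reacting atoms as drawn? In `C[C@@:4](N)([CH2:3]O)[CH2:8][O:9]O>>C[C@:4](N)([O:9]O)[CH2:8][CH2:3]O`, the carbon C4 carries a methyl group and an amino group beside the methylene carbons C3 and C8, C3 bears a hydroxyl group, and C8 bears O9, the inner oxygen of a hydroperoxy group. This step is classed by the bonds that change in it: a carbon-carbon bond forms, a carbon-oxygen bond forms, a carbon-carbon bond breaks and a carbon-oxygen bond breaks; the other members are steps that start from one molecule, taken from two public data sets and computed anew, that share this pattern. For the class it counts which bonds change and which of them share an atom, nothing else in the molecule; no member has more than 10 non-hydrogen atoms.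

What kind of molecule is the reactant? It is an open chain with no ring, holding a primary amine, a primary alcohol and a hydroperoxide at one branched centre. C4 has one nitrogen and three carbons as its neighbours.

Which bonds are lost? C4-C3 breaks, and the hydroxymethyl carbon C3 leaves its bond to the branch point. C8-O9 breaks, and the peroxide oxygen O9 leaves its bond to the methylene carbon.

Which bonds take their place? C8-C3 forms, and C4-O9 forms. C3 and O9 exchange their partners among the two neighbouring carbons C4 and C8. At the saddle point the reacting atoms C3, C4, C8 and O9 form a ring of four atoms.

What is new in the product? C4 now bears the hydroperoxy group through O9 and has one nitrogen, one oxygen and two carbons as its neighbours, while C8 has the carbons C4 and C3 as its neighbours and bears no oxygen.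

The two barriers told here count from the minimum at the reactant end of the path; in this class one molecule passes through the saddle point; all at B3LYP-D3(BJ)/def2-SVP, geometries and harmonic frequencies too, as an ideal gas at 298.15 K and 1 atm. Three terms lead from the electronic barrier to the free energy of activation: zero-point energy, thermal enthalpy, and minus the temperature times the entropy, each as a change. For this step the calculation gives 81.5 kcal/mol in electronic energy and 76.7 kcal/mol in free energy: its correction is -4.8 kcal/mol. Taken alone the entropy term amounts to -1.5 kcal/mol; with one molecule, translation is kept and rotation nearly so, and what changes is vibration. 92 steps of the class are counted: their median correction is -4.9 kcal/mol, and four of five run from -6.5 kcal/mol to -2.4 kcal/mol; this step's correction lies inside that range. On a further step of the class take 4.9 kcal/mol off the electronic barrier and keep a margin of 2.5 kcal/mol: that held in at least four of five counted steps. Here: 76.6 kcal/mol with the median correction, 76.7 kcal/mol by the calculation: 0.1 kcal/mol apart, inside the margin.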